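Student: Where along the path does the hilltop lie when this ketene closes up, and how high is it?

Tutor: Begin with what the drawing tells you. The reactant is `C[C:3](=[C:7]=O)/[C:2](C)=[CH:8]/C`. C3 carries a methyl group and is doubly bonded to C7, which in turn is doubly bonded to oxygen. C3 is also singly bonded to C2. C2 carries a methyl group of its own and is doubly bonded to C8, which holds one hydrogen and one methyl group. The product is `C[C@@:3]12[C:7](=O)[C@:2]1(C)[C@H:8]2C`. In it C3-C8 forms and C2-C7 forms. C2 and C3 are joined from the start, so each new bond closes a three-membered ring, and the two rings share the bond between C2 and C3. The four reacting atoms make up a ring of four at the transition state.

What would one expect from these drawings alone? The forecaster reasoned that the product should lie well above the conjugated reactant in energy. It reasoned that the transition state should therefore be late, with the new bonds substantially made. From that the forecaster expected a high barrier, and it thought that the methyl groups would change the picture little. On the sequence, the forecaster argued that ketene additions should begin at the central ketene carbon C7. It reasoned, probably mistakenly, that C2 should be the nucleophilic end of the alkene (the usual picture gives that role to the far carbon, C8). It therefore expected C2-C7 to change before C3-C8, which should close only near the end. The forecaster pictured a path that would run in two stages through one saddle point.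

Now walk the path. Two conventions come before any value: barriers are counted from the minimum at the reactant end of the path; unless something else is named they are given in electronic energy, in the gas phase, at B3LYP-D3(BJ)/def2-SVP, and bond orders are Wiberg bond orders in the IAO basis.

Look at the two new contacts in the middle of the stretch. There, 50% into the stretch of the path in which the bonds change, the electronic energy at B3LYP-D3(BJ)/def2-SVP in the gas phase stands at 57.6 kcal/mol above the minimum at the reactant end of the path; C3-C8 is 2.18 Å long (bond order 0.29), C2-C7 is 1.70 Å long (0.57). Where is the summit? The calculation says that the transition state comes at 55% of the stretch of the path in which the bonds change. On the question of position, the blind forecast that the transition state would be late does not hold: judged by how far the bond changes have come, the transition state is central.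

How high is that summit? The calculation gives a barrier of 58.4 kcal/mol in electronic energy above the minimum at the reactant end of the path at B3LYP-D3(BJ)/def2-SVP in the gas phase. A second functional on the same geometry gives a barrier of 59.0 kcal/mol in electronic energy above the minimum at the reactant end of the path at ωB97M-V/def2-TZVP//B3LYP-D3(BJ)/def2-SVP in the gas phase. As for the height, the blind forecast of 40.0 kcal/mol for the barrier in electronic energy above the minimum at the reactant end of the path at B3LYP-D3(BJ)/def2-SVP in the gas phase came out 18.4 kcal/mol too low.

Next, compare the two contacts at the saddle point itself: C2-C7 is further along than C3-C8 at the transition state. Each has a midpoint of its own. According to the calculation, C2-C7 reaches half of its change at 48% of the stretch of the path in which the bonds change, and C3-C8 reaches half of its change at 62% of that stretch. On the sequence: the blind forecast that C2-C7 would change before C3-C8 along the path has the numbers leaning its way: they put C2-C7 ahead, though not by enough on every measure for a firm call. On the number of stages: the forecast that the path would run in two stages does not hold: the path has a single stage.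

Finally, go to the product end and look at the same two bonds in the closed bicyclic skeleton, and at where the energy stands. In the calculation, 99% into the stretch of the path in which the bonds change, the electronic energy at B3LYP-D3(BJ)/def2-SVP in the gas phase stands at 29.7 kcal/mol above the minimum at the reactant end of the path; C3-C8 is 1.59 Å long (bond order 0.90), C2-C7 is 1.45 Å long (1.00).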